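The bonds at stake can be read off `C1CC[C:8]([CH3:2])([N+:4](=[O:5])[O-:7])C1>>C1CC[C:8](=[CH2:2])C1.[N:4](=[O:5])[OH:7]`: H2-O7 forms, H2-C2 breaks and C8-N4 breaks. As drawn, from left to right, this step is a five-centre loss of nitrous acid from a nitroalkane. The reactant `[CH3:2][C:8]1([N+:4](=[O:5])[O-:7])CCCC1` has a five-membered carbon ring. C8, one of its carbons, carries both the methyl carbon C2 and the nitrogen N4 of the nitro group, and O7 is bonded to N4. H2 is one of the three hydrogens on C2. C2-C8 rises to a double bond in `[CH2:2]=[C:8]1CCCC1`, and H2 ends up on O7 in `O=NO`.

Three things matter to me here. Is there an intermediate on the way? What does the hydrogen do while the carbon-nitrogen bond opens? And what does the step cost?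

The path runs in one stage, and along the path H2-C2 and H2-O7 change together. The two bonds that have to break start out with a C8-N4 distance of 1.54 Å at the reactant end of the path and an H2-C2 distance of 1.10 Å. The optimised saddle point has lengths of 1.30 Å for H2-O7 and 1.33 Å for H2-C2 and 2.38 Å for C8-N4 at the transition state, along with an angle H2-C2-C8-N4 of -2° at the transition state. It also has a single imaginary frequency of 1193i cm-1. What moves in that mode? H2-O7 makes up 51% of the stretching of the three forming and breaking bonds in the imaginary mode, H2-C2 makes up 49% of the stretching of the three forming and breaking bonds in the imaginary mode and C8-N4 makes up 0% of the stretching of the three forming and breaking bonds in the imaginary mode.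

Charges are IAO charges and bond orders are Wiberg bond orders in the IAO basis, at B3LYP-D3(BJ)/def2-SVP. How far has each bond come by this point? C8-N4 has covered 80% of the way to its product bond order at the transition state, and the bond order of H2-C2 at the transition state, 0.46, is larger than that of C8-N4, 0.16. For the hydrogen, H2-C2 has covered 54% of the way to its product bond order at the transition state, and H2-O7 has covered 49% of the way to its product bond order. Where does that place the saddle point between reactant and product? The three forming and breaking bonds have made 61% of their change in bond order on average, and the transition state is late.

How do the charges shift on the atoms in play? H2 starts with 0.14 e on H2 at the reactant end of the path and has 0.28 e on H2 at the transition state. The nitrogen starts with 0.54 e on N4 at the reactant end of the path and has 0.24 e on N4 at the transition state.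

Now the cost. The level is M06-2X/def2-TZVP//B3LYP-D3(BJ)/def2-SVP in the gas phase and the energies are given in free energy (low modes after Grimme, 1 M), unless something else is named; a barrier is counted from the reactant at its lowest located minimum. The calculation puts the climb at a barrier of 41.3 kcal/mol in free energy (low modes after Grimme, 1 M) above the reactant at its lowest located minimum at M06-2X/def2-TZVP//B3LYP-D3(BJ)/def2-SVP in the gas phase. The step ends with a 10.2 kcal/mol reaction energy in free energy (low modes after Grimme, 1 M) between the separate, relaxed molecules of the two sides at M06-2X/def2-TZVP//B3LYP-D3(BJ)/def2-SVP in the gas phase.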